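Start with the groups on the reacting carbons. In `CC/[CH:7]=[CH:5]/[C:1](C)=[CH2:4]` an ethyl group sits on C7, a methyl group sits on C1, and C4 is a bare methylene end; C5 carries only hydrogen and stands between C7 and C1. In `O=[N+]([O-])[CH:8]=[CH2:3]` a nitro group sits on C8, and C3 is a bare methylene end. The product drawn is `CC[C@H:7]1[CH:5]=[C:1](C)[CH2:4][C@@H:8]([N+](=O)[O-])[CH2:3]1`, a six-membered carbon ring with the ethyl group on C7, the methyl group on C1 and the nitro group on C8.

The step drawn here, read from left to right, is a Diels-Alder reaction.

Two new bonds form, C4-C8 and C7-C3. C1-C5 rises to a double bond. C4-C1 drops to a single bond, C5-C7 drops to a single bond and C8-C3 drops to a single bond. At the transition state the reacting atoms form a ring of six atoms, and the arrangement is endo with the nitro group as reference.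

The forecaster reasoned that the nitro group would leave its alkene short of electrons. It reasoned that the filled orbital of the other partner would feed the empty orbital of the nitro partner. The forecaster thought that the methyl and ethyl groups would raise that filled orbital. It guessed a value for the barrier from this pairing. The forecaster argued that two pi bonds becoming two sigma bonds with one pi bond kept would release energy. It expected the ring substituents to change that picture slightly.

How high is the climb? Unless something else is named, barriers are counted from the separated molecules and given in electronic energy, in the gas phase, at ωB97M-V/def2-TZVP//B3LYP-D3(BJ)/def2-SVP. The calculation arrives at a barrier that comes to 14.7 kcal/mol above the separated molecules, in electronic energy at ωB97M-V/def2-TZVP//B3LYP-D3(BJ)/def2-SVP in the gas phase. The blind forecast of 15.5 kcal/mol for the barrier in electronic energy above the separated molecules at ωB97M-V/def2-TZVP//B3LYP-D3(BJ)/def2-SVP in the gas phase turned out 0.8 kcal/mol too high, which counts as a hit.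

That bare electronic energy is the starting point for the other kinds. Zero-point energy brings a barrier that comes to 16.4 kcal/mol above the separated molecules, in electronic energy with zero-point energy at ωB97M-V/def2-TZVP//B3LYP-D3(BJ)/def2-SVP in the gas phase. The enthalpy of activation is the heat content of the saddle point minus that of the separated molecules, with zero-point and thermal energy included on both sides. For this step the enthalpy figure is a barrier that comes to 15.6 kcal/mol above the separated molecules, in enthalpy at ωB97M-V/def2-TZVP//B3LYP-D3(BJ)/def2-SVP in the gas phase. Moving to free energy brings a barrier that comes to 29.6 kcal/mol above the separated molecules, in free energy (harmonic, 1 atm) at ωB97M-V/def2-TZVP//B3LYP-D3(BJ)/def2-SVP in the gas phase. A different treatment of the low modes yields a barrier that comes to 30.1 kcal/mol above the separated molecules, in free energy (low modes after Grimme, 1 atm) at ωB97M-V/def2-TZVP//B3LYP-D3(BJ)/def2-SVP in the gas phase. On the molar standard state, the harmonic treatment yields a barrier that comes to 27.7 kcal/mol above the separated molecules, in free energy (harmonic, 1 M) at ωB97M-V/def2-TZVP//B3LYP-D3(BJ)/def2-SVP in the gas phase. The low-mode treatment on that standard state yields a barrier that comes to 28.3 kcal/mol above the separated molecules, in free energy (low modes after Grimme, 1 M) at ωB97M-V/def2-TZVP//B3LYP-D3(BJ)/def2-SVP in the gas phase.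

The level of theory is the other thing to vary, on the same geometries. One set of structures, the saddle point and the minima on both sides as optimised at B3LYP-D3(BJ)/def2-SVP, gives a barrier in electronic energy above the separated molecules in the gas phase of 7.0 kcal/mol at B3LYP-D3(BJ)/def2-SVP, 6.8 kcal/mol at B3LYP-D3(BJ)/6-31G(d), 13.7 kcal/mol at M06-2X/def2-TZVP, 16.0 kcal/mol at ωB97X-D/def2-TZVP and 14.7 kcal/mol at ωB97M-V/def2-TZVP. Each of these can be read as a step away from the geometry's own level. For the first comparison, from B3LYP-D3(BJ)/def2-SVP to B3LYP-D3(BJ)/6-31G(d)//B3LYP-D3(BJ)/def2-SVP the barrier, counted from the separated molecules, moves by 0.2 kcal/mol: the two values count as about the same; both barriers are in electronic energy in the gas phase. Next, from B3LYP-D3(BJ)/def2-SVP to M06-2X/def2-TZVP//B3LYP-D3(BJ)/def2-SVP the barrier, counted from the separated molecules, rises by 6.7 kcal/mol; both barriers are in electronic energy in the gas phase. Then from B3LYP-D3(BJ)/def2-SVP to ωB97X-D/def2-TZVP//B3LYP-D3(BJ)/def2-SVP the barrier, counted from the separated molecules, rises by 9.0 kcal/mol; both barriers are in electronic energy in the gas phase.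

Now to where the step leads. The path ends with a reaction energy of -40.6 kcal/mol between the minima at the two ends of the path, in electronic energy at B3LYP-D3(BJ)/def2-SVP in the gas phase. The calculation also reports a reaction energy of -43.5 kcal/mol between the minima at the two ends of the path, in electronic energy at ωB97M-V/def2-TZVP//B3LYP-D3(BJ)/def2-SVP in the gas phase. The step has a reaction energy of -50.7 kcal/mol between the separate, relaxed molecules of the two sides, in electronic energy at ωB97M-V/def2-TZVP//B3LYP-D3(BJ)/def2-SVP in the gas phase. The blind forecast of -38.0 kcal/mol for the reaction energy in electronic energy between the separate, relaxed molecules of the two sides at ωB97M-V/def2-TZVP//B3LYP-D3(BJ)/def2-SVP in the gas phase turned out 12.7 kcal/mol too high.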